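What is the barrier of the step `Br[c:3]1nc[cH:5][n:7][n:4]1.c1ccc(CC[C:8]#[CH:2])cc1>>Br[c:3]1nc[cH:5][cH:2][c:8]1CCc1ccccc1.[N:7]#[N:4]`, and how does the number change with the kind of energy and the level of theory?

Two bonds have to be made, C3-C8 and C5-C2, and two have to be broken, C3-N4 and N7-C5. C8 and C2 are the two carbons of the triple bond in `[CH:2]#[C:8]CCc1ccccc1`. N4 and N7 are bonded to each other in `Br[c:3]1nc[cH:5][n:7][n:4]1` and leave as `N#N`. The ring of `Br[c:3]1nc[cH:5][n:7][n:4]1` has six atoms, and so does the bromine-bearing ring of `Br[c:3]1nc[cH:5][cH:2][c:8]1CCc1ccccc1`. The bromine stays on C3, the chain with the phenyl group stays on C8, and C2 and C5 each keep their hydrogen. The step drawn here, read from left to right, is a Diels-Alder reaction of a triazine or pyridazine with an alkyne in which dinitrogen leaves in the same kinetic step. From the saddle point the path followed at this level leads down to the aromatic ring and dinitrogen and passes the bicyclic adduct's geometry without stopping at a minimum.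

Three things are open. How high is the saddle point in bare electronic energy, where does it stand in each other kind of energy, and what do other levels give on the same geometries?

For the first of these, unless something else is named, barriers are counted from the separated molecules and given in electronic energy, in the gas phase, at ωB97M-V/def2-TZVP//B3LYP-D3(BJ)/def2-SVP. The calculation gives a 22.1 kcal/mol barrier at ωB97M-V/def2-TZVP//B3LYP-D3(BJ)/def2-SVP in the gas phase, in electronic energy, above the separated molecules.

Zero-point energy is the vibrational energy that a molecule keeps even in its lowest quantum state. With that term in the count, the saddle point comes out at a 22.8 kcal/mol barrier at ωB97M-V/def2-TZVP//B3LYP-D3(BJ)/def2-SVP in the gas phase, in electronic energy with zero-point energy, above the separated molecules. Enthalpy comes next, with a 22.3 kcal/mol barrier at ωB97M-V/def2-TZVP//B3LYP-D3(BJ)/def2-SVP in the gas phase, in enthalpy, above the separated molecules. Free energy then brings a 36.7 kcal/mol barrier at ωB97M-V/def2-TZVP//B3LYP-D3(BJ)/def2-SVP in the gas phase, in free energy (harmonic, 1 atm), above the separated molecules. Changing the standard state of that harmonic free energy leads to a 34.8 kcal/mol barrier at ωB97M-V/def2-TZVP//B3LYP-D3(BJ)/def2-SVP in the gas phase, in free energy (harmonic, 1 M), above the separated molecules. The treatment of low modes is the next choice, and it yields a 37.5 kcal/mol barrier at ωB97M-V/def2-TZVP//B3LYP-D3(BJ)/def2-SVP in the gas phase, in free energy (low modes after Grimme, 1 atm), above the separated molecules. The same treatment of low modes at the other standard state yields a 35.7 kcal/mol barrier at ωB97M-V/def2-TZVP//B3LYP-D3(BJ)/def2-SVP in the gas phase, in free energy (low modes after Grimme, 1 M), above the separated molecules.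

Now the geometries stay and the method changes. With the saddle point and the minima on both sides kept as optimised at B3LYP-D3(BJ)/def2-SVP, the barrier in electronic energy above the separated molecules in the gas phase comes to 16.6 kcal/mol at B3LYP-D3(BJ)/def2-SVP, 13.7 kcal/mol at PBE0-D3(BJ)/def2-SVP, 17.2 kcal/mol at PBE0-D3(BJ)/def2-TZVP, 20.6 kcal/mol at ωB97X-D/def2-SVP and 22.1 kcal/mol at ωB97M-V/def2-TZVP. Three shifts stand beside these values, all for the same saddle point. With B3LYP-D3(BJ)/def2-SVP as the reference, PBE0-D3(BJ)/def2-SVP//B3LYP-D3(BJ)/def2-SVP gives a barrier, counted from the separated molecules, that is 2.9 kcal/mol lower, in electronic energy in the gas phase. In the next comparison, with B3LYP-D3(BJ)/def2-SVP as the reference, PBE0-D3(BJ)/def2-TZVP//B3LYP-D3(BJ)/def2-SVP moves the barrier, counted from the separated molecules, by no more than 0.6 kcal/mol, in electronic energy in the gas phase: the two values count as about the same. In the third, with B3LYP-D3(BJ)/def2-SVP as the reference, ωB97X-D/def2-SVP//B3LYP-D3(BJ)/def2-SVP gives a barrier, counted from the separated molecules, that is 4.0 kcal/mol higher, in electronic energy in the gas phase.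

Where does the step lead? The step shows a reaction energy of -98.6 kcal/mol at B3LYP-D3(BJ)/def2-SVP in the gas phase, in electronic energy, between the minima at the two ends of the path. It shows a reaction energy of -101.5 kcal/mol at ωB97M-V/def2-TZVP//B3LYP-D3(BJ)/def2-SVP in the gas phase, in electronic energy, between the minima at the two ends of the path.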